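On the left of the drawing an acetyl group sits on the carbon end of a nitrile oxide, and a hydroxymethyl group sits on the inner carbon of an alkyne: `CC(=O)[C:4]#[N+:3][O-:8].OC[C:7]#[CH:9]>>CC(=O)[c:4]1[n:3][o:8][c:7](CO)[cH:9]1`. As drawn, from left to right, this step is a 1,3-dipolar cycloaddition of a nitrile oxide to an alkyne.

The nitrile oxide, `CC(=O)[C:4]#[N+:3][O-:8]`, has a chain of three reacting atoms: C4, N3 and O8. C4 is triple-bonded to N3, N3 carries the formal plus charge, and O8, joined to N3 by a single bond, carries the formal minus charge. On its other side C4 bears the acetyl group, with the carbonyl carbon bonded straight to C4. That carbonyl sits outside the bond changes. The alkyne, `[CH:9]#[C:7]CO`, is a three-carbon alcohol. Its triple bond runs between C7 and C9. C9 is the open end of the chain and bears a single hydrogen. C7 bears the methylene that carries the hydroxyl group, and that hydroxyl group also sits outside the bond changes.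

Two bonds form, and each joins one molecule to the other. C4-C9 forms between the carbon end of the nitrile oxide and the open end of the alkyne. O8-C7 forms between the oxygen end of the nitrile oxide and the inner alkyne carbon. C4-N3 and C9-C7, both triple on the left, are ring bonds on the right. No atom leaves. At the saddle point the five reacting atoms, C4, N3, O8, C7 and C9, form a ring of five atoms.

The product is a neutral molecule with a five-membered ring, and the formal charges are gone. In it C4 bears the acetyl group, C7 the hydroxymethyl group and C9 its hydrogen, while O8 stands between N3 and C7.

Counted from the complex of the two partners: electronic energies, gas phase, geometries from B3LYP-D3(BJ)/def2-SVP throughout. The two molecules first bind to a complex that lies 9.7 kcal/mol below them at B3LYP-D3(BJ)/def2-SVP; from the separated molecules the saddle point stands at 0.6 kcal/mol: the barriers here count from the complex, where the climb starts. The depth of the complex is no sharp number here: in a double-zeta basis close partners borrow each other's basis functions, and that lowers both the complex and the transition state by a few kcal/mol against the separated molecules. 10.3 kcal/mol at B3LYP-D3(BJ)/def2-SVP, 10.9 kcal/mol at B3LYP-D3(BJ)/def2-TZVP: this step's barrier moves by +0.6 kcal/mol between the two. The class's own record, 122 steps computed alike: a median move of +0.3 kcal/mol, eight of ten from -0.3 kcal/mol to +0.8 kcal/mol: this step lies inside that span. A small median move, +0.3 kcal/mol: what counts on a next step of this class computed alike is the allowance, 0.6 kcal/mol around the barrier at B3LYP-D3(BJ)/def2-SVP with the median added: it held in eight of ten or more of these steps. This step's own sum, 10.6 kcal/mol, misses its barrier at B3LYP-D3(BJ)/def2-TZVP by 0.3 kcal/mol: within the allowance; without the median added the miss is 0.6 kcal/mol; this step is itself among the 122 steps counted.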